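What exactly is "the barrier" of this step, and how high is it?

Let us begin with the drawing, before any number. In `[NH:9]=[C:4]([O:8][CH2:7]/[CH:3]=[CH:6]/c1ccccc1)C(Cl)(Cl)Cl`, C4 carries the trichloromethyl group and is bonded to N9 and O8. O8 is joined to the methylene end C7, C7 is joined to C3, and C3 is double-bonded to C6, which carries the phenyl ring.

As drawn, from left to right, this step is a [3,3]-sigmatropic rearrangement of an allylic imidate to an amide (the Overman type).

The new bond N9-C6 forms and O8-C7 breaks. C4-O8 rises to a double bond, and C7-C3 rises to a double bond. N9-C4 drops to a single bond, and C3-C6 drops to a single bond. At the transition state the reacting atoms form a ring of six atoms, a chair.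

What should all that cost? The forecaster judged that this neutral substrate would need sustained heating. It reasoned that the trichloromethyl group would pull electron density from C4 and trim the barrier a little. The forecaster expected the amide carbonyl to be the main gain of the step. It reasoned that the phenyl conjugation with the alkene would be lost, and that this loss would offset some of that gain. The forecaster concluded that the step should still release energy clearly.

Now we need a convention for the numbers. What follows is electronic energy at ωB97M-V/def2-TZVP on geometries from B3LYP-D3(BJ)/def2-SVP in the gas phase wherever nothing else is named, with each barrier counted from the reactant at its lowest located minimum. Counted that way, the step faces a barrier of 34.6 kcal/mol in electronic energy above the reactant at its lowest located minimum at ωB97M-V/def2-TZVP//B3LYP-D3(BJ)/def2-SVP in the gas phase. The blind forecast of 29.0 kcal/mol for the barrier in electronic energy above the reactant at its lowest located minimum at ωB97M-V/def2-TZVP//B3LYP-D3(BJ)/def2-SVP in the gas phase was 5.6 kcal/mol too low.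

The other question is the balance of the step as a whole, and here the calculation has a reaction energy in electronic energy between the separate, relaxed molecules of the two sides at ωB97M-V/def2-TZVP//B3LYP-D3(BJ)/def2-SVP in the gas phase that comes to -14.9 kcal/mol. The blind forecast of -15.0 kcal/mol for the reaction energy in electronic energy between the separate, relaxed molecules of the two sides at ωB97M-V/def2-TZVP//B3LYP-D3(BJ)/def2-SVP in the gas phase was 0.1 kcal/mol too low, which counts as a hit.

Now back to your question: from where is the barrier counted? Only one molecule takes part here, so there are no separated partners and no complex to choose between. The path does have a minimum at its reactant end, a starting point of its own. Measured from there, the step shows a barrier of 34.6 kcal/mol in electronic energy above the minimum at the reactant end of the path at ωB97M-V/def2-TZVP//B3LYP-D3(BJ)/def2-SVP in the gas phase.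

Next, hold the structures fixed and vary the level of theory. The barrier in electronic energy above the reactant at its lowest located minimum in the gas phase, always with the saddle point and the minima on both sides as optimised at B3LYP-D3(BJ)/def2-SVP, comes to 29.0 kcal/mol at B3LYP-D3(BJ)/def2-SVP, 37.7 kcal/mol at M06-2X/6-31G(d), 37.5 kcal/mol at M06-2X/def2-TZVP, 33.3 kcal/mol at ωB97X-D/6-311+G(d,p) and 34.6 kcal/mol at ωB97M-V/def2-TZVP. Taking the alternatives one at a time, in electronic energy in the gas phase, the change from B3LYP-D3(BJ)/def2-SVP to M06-2X/6-31G(d)//B3LYP-D3(BJ)/def2-SVP raises the barrier, counted from the reactant at its lowest located minimum, by 8.6 kcal/mol. Likewise, in electronic energy in the gas phase, the change from B3LYP-D3(BJ)/def2-SVP to M06-2X/def2-TZVP//B3LYP-D3(BJ)/def2-SVP raises the barrier, counted from the reactant at its lowest located minimum, by 8.5 kcal/mol. Finally, in electronic energy in the gas phase, the change from B3LYP-D3(BJ)/def2-SVP to ωB97X-D/6-311+G(d,p)//B3LYP-D3(BJ)/def2-SVP raises the barrier, counted from the reactant at its lowest located minimum, by 4.3 kcal/mol.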